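Look at the reaction as drawn: `C[C:4](=O)[CH:7](O)[C:2](N)=[O:9]>>C[C:4](=O)[O:9]/[C:2](N)=[CH:7]\O`. Start with the reactant. C7 carries a hydroxyl group and a hydrogen, and it stands between two carbonyl carbons. C4 is the carbon of an acetyl group, with a methyl group and a doubly bonded oxygen of its own. C2 is the carbon of a primary amide, bearing an amino group and the doubly bonded O9. A class means here the same pattern of bonds that form, break or change their order, between the same elements; its members are steps of two public data sets, computed anew. Now set the two sides of the reaction next to each other. Which atoms are the reacting ones? There are four: C4, C7, C2 and O9. Does anything enter or leave? You can count it yourself: every atom of the reactant is in the product, and no hydrogen changes its place, so this is an isomerisation of one molecule. The methyl group, the amino group and the hydroxyl group each stay on the carbon that carries them in the reactant. Which bond is lost? C7-C4 breaks, and the acetyl group parts from C7. Where does that group go? C4-O9 forms, and the acetyl carbon is now joined to the amide oxygen. That makes one bond broken and one bond made. What of the other two bonds among the four atoms? C7-C2 rises to a double bond, and C2-O9 drops to a single bond. What shape do the reacting atoms take at the saddle point? C4, C7, C2 and O9 form a ring of four atoms. And what is new in the product? O9 now bridges C4 and C2, which gives an acetyl ester of an enol, with the amino group on C2 and the hydroxyl group on C7. Gas phase, electronic energies, barriers from the minimum at the reactant end of the path; the geometries come from B3LYP-D3(BJ)/def2-SVP. 56.5 kcal/mol at B3LYP/def2-SVP, 56.6 kcal/mol at B3LYP-D3(BJ)/def2-SVP: this step's barrier moves by +0.1 kcal/mol between the two. The class's own record, 241 steps computed alike: a median move of +0.3 kcal/mol, eight of ten from -0.4 kcal/mol to +0.7 kcal/mol: this step lies inside that span. A small median move, +0.3 kcal/mol: what counts on a next step of this class computed alike is the allowance, 0.7 kcal/mol around the barrier at B3LYP/def2-SVP with the median added: it held in eight of ten or more of these steps. For this step the sum is 56.8 kcal/mol and the barrier at B3LYP-D3(BJ)/def2-SVP 56.6 kcal/mol: 0.2 kcal/mol apart, within the allowance; taken as it is, the barrier at B3LYP/def2-SVP misses that at B3LYP-D3(BJ)/def2-SVP by 0.1 kcal/mol; this step is itself among the 241 steps counted.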